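In `[CH:2]#[N+:1][CH2-:6]` the three reacting atoms form a chain: C2, a carbon with one hydrogen, is triply bonded to N1, and N1, which bears a formal positive charge, is joined to C6, a methylene carbon with a formal negative charge. In `CC(=O)N[C:3](C)=[CH2:4]` the double bond runs between C3 and C4. C4 is a plain methylene end, whereas C3 carries a methyl group and the nitrogen of an acetylamino group. Two new bonds must form, C2-C4 and C6-C3, while C4-C3 drops to a single bond and C2-N1 drops to a double bond. The product `CC(=O)N[C@@:3]1(C)[CH2:6][N:1]=[CH:2][CH2:4]1` contains a five-membered ring, and the methyl and acetylamino groups both stand on C3 of that ring. As drawn, from left to right, this step is a 1,3-dipolar cycloaddition of a nitrile ylide to an alkene.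

The saddle point and the minima on both sides were optimised at B3LYP-D3(BJ)/def2-SVP in the gas phase, and every other level here is a single point on those geometries. How high is the barrier at the geometry's own level, what is the reaction energy, and how far do these numbers differ from level to level? Unless something else is named, an energy here is an electronic energy at B3LYP-D3(BJ)/def2-SVP in the gas phase, and a barrier is counted from the separated molecules. The step has to pass a 7.0 kcal/mol barrier in electronic energy above the separated molecules at B3LYP-D3(BJ)/def2-SVP in the gas phase. The step as a whole comes with a reaction energy in electronic energy between the separate, relaxed molecules of the two sides at B3LYP-D3(BJ)/def2-SVP in the gas phase that comes to -66.8 kcal/mol.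

The level whose name stands closest to the geometry's own is taken first. The calculation now returns a 12.1 kcal/mol barrier in electronic energy above the separated molecules at B3LYP/6-31G(d)//B3LYP-D3(BJ)/def2-SVP in the gas phase. For the step as a whole it returns a reaction energy in electronic energy between the separate, relaxed molecules of the two sides at B3LYP/6-31G(d)//B3LYP-D3(BJ)/def2-SVP in the gas phase that comes to -64.1 kcal/mol. Going from B3LYP-D3(BJ)/def2-SVP to B3LYP/6-31G(d)//B3LYP-D3(BJ)/def2-SVP, in electronic energy in the gas phase, raises the barrier, counted from the separated molecules, by 5.1 kcal/mol.

The next level keeps the basis set of the geometry's own level and changes the functional. Its single point yields a 5.9 kcal/mol barrier in electronic energy above the separated molecules at PBE0-D3(BJ)/def2-SVP//B3LYP-D3(BJ)/def2-SVP in the gas phase. The step then carries a reaction energy in electronic energy between the separate, relaxed molecules of the two sides at PBE0-D3(BJ)/def2-SVP//B3LYP-D3(BJ)/def2-SVP in the gas phase that comes to -77.0 kcal/mol. Going from B3LYP-D3(BJ)/def2-SVP to PBE0-D3(BJ)/def2-SVP//B3LYP-D3(BJ)/def2-SVP, in electronic energy in the gas phase, lowers the barrier, counted from the separated molecules, by 1.1 kcal/mol.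

Two further levels share one functional and differ in basis set; the one with the basis set of the geometry's own level comes first. Its single point yields a 9.4 kcal/mol barrier in electronic energy above the separated molecules at ωB97X-D/def2-SVP//B3LYP-D3(BJ)/def2-SVP in the gas phase. The step then carries a reaction energy in electronic energy between the separate, relaxed molecules of the two sides at ωB97X-D/def2-SVP//B3LYP-D3(BJ)/def2-SVP in the gas phase that comes to -76.3 kcal/mol. Going from B3LYP-D3(BJ)/def2-SVP to ωB97X-D/def2-SVP//B3LYP-D3(BJ)/def2-SVP, in electronic energy in the gas phase, raises the barrier, counted from the separated molecules, by 2.4 kcal/mol.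

Its partner with the other basis set comes next, with a 9.2 kcal/mol barrier in electronic energy above the separated molecules at ωB97X-D/6-311+G(d,p)//B3LYP-D3(BJ)/def2-SVP in the gas phase. The same single point has a reaction energy in electronic energy between the separate, relaxed molecules of the two sides at ωB97X-D/6-311+G(d,p)//B3LYP-D3(BJ)/def2-SVP in the gas phase that comes to -75.5 kcal/mol. Going from B3LYP-D3(BJ)/def2-SVP to ωB97X-D/6-311+G(d,p)//B3LYP-D3(BJ)/def2-SVP, in electronic energy in the gas phase, raises the barrier, counted from the separated molecules, by 2.1 kcal/mol.

The last level pairs a functional of its own with the basis set of the first single point. The calculation arrives there at a 6.5 kcal/mol barrier in electronic energy above the separated molecules at M06-2X/6-31G(d)//B3LYP-D3(BJ)/def2-SVP in the gas phase. Its value for the whole step is a reaction energy in electronic energy between the separate, relaxed molecules of the two sides at M06-2X/6-31G(d)//B3LYP-D3(BJ)/def2-SVP in the gas phase that comes to -77.8 kcal/mol. Going from B3LYP-D3(BJ)/def2-SVP to M06-2X/6-31G(d)//B3LYP-D3(BJ)/def2-SVP, in electronic energy in the gas phase, moves the barrier, counted from the separated molecules, by 0.5 kcal/mol, which counts as about the same.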